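In `C[c:4]1[n:6][n:1][cH:10][n:5][n:2]1`, a six-membered ring of four nitrogens and two carbons, C4 carries a methyl group and C10 a hydrogen; N2 and N6 flank C4, while N1 and N5 flank C10. In `COB(OC)[C:8]#[CH:7]` the triple bond runs between C7, which carries a hydrogen, and C8, which carries a boron atom with two methoxy groups. The step as drawn is `C[c:4]1[n:6][n:1][cH:10][n:5][n:2]1.COB(OC)[C:8]#[CH:7]>>COB(OC)[C:8]1=[CH:7][C@:4]2(C)[N:6]=[N:1][C@H:10]1[N:5]=[N:2]2`. The step drawn here, read from left to right, is a Diels-Alder reaction of an azine with an alkyne. Two bonds form: C4-C7 joins the methyl-bearing ring carbon to the hydrogen-bearing alkyne carbon, and C10-C8 joins the hydrogen-bearing ring carbon to the boron-bearing alkyne carbon. C7-C8 drops to a double bond. C4-N2, C4-N6, N5-C10 and N1-C10 each drop to a single bond, and N2-N5 and N6-N1 each rise to a double bond. New in the product is a two-carbon bridge across the old ring: C4 and C10 are now bridgeheads, each with four single bonds, linked by three two-atom bridges. Electronic energies in the gas phase, barriers from the separated molecules; both levels on geometries from B3LYP-D3(BJ)/def2-SVP. This step's barrier is 11.1 kcal/mol at B3LYP-D3(BJ)/def2-SVP and 14.7 kcal/mol at B3LYP-D3(BJ)/def2-TZVP: it moves by +3.6 kcal/mol. The moves of 182 steps computed alike in its class have the median +3.0 kcal/mol; eight of ten are found in the span from +2.5 kcal/mol to +4.0 kcal/mol: this step lies inside that span. The barrier at B3LYP-D3(BJ)/def2-TZVP of a next step computed alike is estimated by its barrier at B3LYP-D3(BJ)/def2-SVP with the class's median added, give or take 1.0 kcal/mol: in eight of ten cases or more a counted step stayed within the allowance. 3.6 kcal/mol is this step's miss with nothing added, 0.6 kcal/mol its miss with the median added (11.1 kcal/mol gives 14.1 kcal/mol, against 14.7 kcal/mol at B3LYP-D3(BJ)/def2-TZVP); the second is within the allowance. This step is one of the 182 steps counted.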